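How high is the barrier of this step, and which of the possible numbers is "the barrier"?

Start with the drawing. The ring `[cH:4]1[cH:1][n:11][n:3][cH:2][n:8]1` has six atoms, three of them nitrogen, and its three carbons carry hydrogens. C1 sits between N11 and C4, while C2 sits between N3 and N8. On the alkene `[CH2:9]=[CH:6]C(C)(C)C`, C6 bears the tert-butyl group and C9 is a bare methylene end. C1-C9 and C2-C6 are the two bonds that form, so the carbon with the tert-butyl group ends up attached to the carbon flanked by two nitrogens. As drawn, from left to right, this step is a Diels-Alder reaction of an azine with an alkene.

From these structures one would expect the ring to resist, because giving up its pi system should keep the barrier up. The forecaster reasoned that three ring nitrogens should narrow the frontier-orbital gap to a plain alkyl-substituted alkene. It expected the tert-butyl group to help a little by releasing electrons and to give some of that back through its size. For the whole step, the forecaster reasoned that two sigma bonds would replace the alkene pi bond and the ring pi system. It expected a moderately stable adduct, clearly downhill and with some extra cost from the substituent.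

First fix the convention: the level is ωB97M-V/def2-TZVP//B3LYP-D3(BJ)/def2-SVP in the gas phase and the energies are given in electronic energy, unless something else is named; a barrier is counted from the separated molecules. The calculation gives the step a 21.5 kcal/mol barrier in electronic energy above the separated molecules at ωB97M-V/def2-TZVP//B3LYP-D3(BJ)/def2-SVP in the gas phase. Concerning that height, the blind forecast of 25.0 kcal/mol for the barrier in electronic energy above the separated molecules at ωB97M-V/def2-TZVP//B3LYP-D3(BJ)/def2-SVP in the gas phase came out 3.5 kcal/mol too high. The whole step comes out with a -18.6 kcal/mol reaction energy in electronic energy between the separate, relaxed molecules of the two sides at ωB97M-V/def2-TZVP//B3LYP-D3(BJ)/def2-SVP in the gas phase. The blind forecast of -20.0 kcal/mol for the reaction energy in electronic energy between the separate, relaxed molecules of the two sides at ωB97M-V/def2-TZVP//B3LYP-D3(BJ)/def2-SVP in the gas phase came out 1.4 kcal/mol too low, which counts as a hit.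

Now keep the same saddle point and change the kind of energy. The first correction is zero-point energy, and the step then shows a 23.4 kcal/mol barrier in electronic energy with zero-point energy above the separated molecules at ωB97M-V/def2-TZVP//B3LYP-D3(BJ)/def2-SVP in the gas phase. Enthalpy comes next, with a 22.4 kcal/mol barrier in enthalpy above the separated molecules at ωB97M-V/def2-TZVP//B3LYP-D3(BJ)/def2-SVP in the gas phase. Free energy brings a 36.9 kcal/mol barrier in free energy (harmonic, 1 atm) above the separated molecules at ωB97M-V/def2-TZVP//B3LYP-D3(BJ)/def2-SVP in the gas phase. Treating the low modes after Grimme brings a 37.3 kcal/mol barrier in free energy (low modes after Grimme, 1 atm) above the separated molecules at ωB97M-V/def2-TZVP//B3LYP-D3(BJ)/def2-SVP in the gas phase.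

A standard state fixes the reference: the pressure or the concentration at which each molecule is counted, and for dissolved species that is a fixed molar concentration in place of a fixed gas pressure. On the molar scale the step has a 35.0 kcal/mol barrier in free energy (harmonic, 1 M) above the separated molecules at ωB97M-V/def2-TZVP//B3LYP-D3(BJ)/def2-SVP in the gas phase. With the Grimme treatment on that scale, the step has a 35.4 kcal/mol barrier in free energy (low modes after Grimme, 1 M) above the separated molecules at ωB97M-V/def2-TZVP//B3LYP-D3(BJ)/def2-SVP in the gas phase.

Last comes the zero itself. The two partners can form a complex, and from there the calculation yields a 25.5 kcal/mol barrier in electronic energy above the complex of the two partners at ωB97M-V/def2-TZVP//B3LYP-D3(BJ)/def2-SVP in the gas phase. From that same zero, free energy brings a 30.3 kcal/mol barrier in free energy (harmonic, 1 atm) above the complex of the two partners at ωB97M-V/def2-TZVP//B3LYP-D3(BJ)/def2-SVP in the gas phase. Counted from the complex of the two partners the barrier in electronic energy at B3LYP-D3(BJ)/def2-SVP in the gas phase is 5.9 kcal/mol higher than counted from the separated molecules. Keep basis-set superposition in mind: with a double-zeta basis, partners that sit close use each other's basis functions, so the complex and the saddle point both come out a few kcal/mol too low relative to the separated molecules.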